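What could the forecaster see? It had the structures and the bonds that change, and it had no number from the calculation. The step as drawn is `C[Si](C)(C)C/[C:5](=[C:2](\C)[CH3:1])[CH:9]=[O:8]>>C[Si](C)(C)C/[C:5]([C:2](C)=[CH2:1])=[CH:9]/[OH:8]`. The step drawn here, read from left to right, is a [1,5] sigmatropic shift of hydrogen from a methyl group, cis to the carbonyl group, to the oxygen of an enone or enal, giving a dienol.

What has to be read off first is who is bonded to whom. On the left, H1 sits on C1, a methyl carbon joined to C2. C2 also bears a second methyl group and is double-bonded to C5. C5 carries the trimethylsilylmethyl group and C9, and C9 is the carbonyl carbon, double-bonded to O8. On the right, the former H1 sits on O8, now a hydroxyl oxygen. So the H1-C1 bond breaks and the H1-O8 bond forms. C1-C2 and C5-C9 each rise to a double bond, while C2-C5 and C9-O8 each drop to a single bond.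

What can be said from this alone? The forecaster pictured H1 between two atoms at the top of the climb, with the carbon-carbon and carbon-oxygen double bonds both partly broken. It reasoned that the carbonyl compound would be the more stable tautomer. The forecaster argued that the dienol would give up a strong carbon-oxygen double bond and get a carbon-carbon double bond and a hydroxyl group in return. It concluded that the step would run uphill. The forecaster reasoned that an uphill shift would have its transition state past the midpoint. It expected H1 to stand closer to O8 than to C1. The forecaster guessed a figure for the barrier and a distance for each of H1-C1 and H1-O8, and it concluded that the transition state would be late.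

Each of these needs a number, and the numbers need a convention: energies are given in electronic energy at ωB97M-V/def2-TZVP//B3LYP-D3(BJ)/def2-SVP in the gas phase and a barrier is counted from the reactant at its lowest located minimum, unless something else is named. How far apart do the two ends of the step lie? The calculation finds an 8.9 kcal/mol reaction energy between the reactant and the product, each at its lowest located minimum, in electronic energy at ωB97M-V/def2-TZVP//B3LYP-D3(BJ)/def2-SVP in the gas phase.

The next thing to know is whether a surrounding medium changes the climb. At B3LYP-D3(BJ)/def2-SVP, in electronic energy, a conductor-like polarizable continuum model of acetonitrile in place of the gas phase moves the barrier, counted from the reactant at its lowest located minimum, by 0.8 kcal/mol: the two values count as about the same. At B3LYP-D3(BJ)/def2-SVP, in electronic energy, the SMD (solvation model based on density) continuum model of toluene in place of the gas phase moves the barrier, counted from the reactant at its lowest located minimum, by 0.8 kcal/mol: the two values count as about the same.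

Does the height depend on the method used for the energy? Keeping the structures of the saddle point and of the minima on both sides as B3LYP-D3(BJ)/def2-SVP gave them, the barrier in electronic energy above the reactant at its lowest located minimum in the gas phase is 27.6 kcal/mol at B3LYP-D3(BJ)/def2-SVP, 30.4 kcal/mol at M06-2X/6-311+G(d,p), 30.1 kcal/mol at M06-2X/def2-TZVP, 30.5 kcal/mol at ωB97X-D/6-311+G(d,p) and 30.2 kcal/mol at ωB97M-V/def2-TZVP. The blind forecast of 37.0 kcal/mol for the barrier in electronic energy above the reactant at its lowest located minimum at ωB97M-V/def2-TZVP//B3LYP-D3(BJ)/def2-SVP in the gas phase lies 6.8 kcal/mol over the calculated value.

Now the geometry, beginning with the bond that has to go. The computed path shows H1-C1 at 1.10 Å at the reactant end of the path and H1-C1 at 1.39 Å at the transition state. The forecast of 1.40 Å for H1-C1 is 0.01 Å longer than the calculated value and counts as a hit.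

And the bond that has to arrive? Along the path it has H1-O8 at 0.97 Å at the product end of the path and H1-O8 at 1.24 Å at the transition state. The forecast of 1.28 Å for H1-O8 is 0.04 Å longer than the calculated value and counts as a hit.

Distances alone leave open how the electrons have moved, and for that a measure must be fixed. By bond order is meant the Wiberg bond order in the IAO basis, by charge the IAO charge, at B3LYP-D3(BJ)/def2-SVP.

What happens to the charge on the three atoms at the ends of the shift? The migrating hydrogen carries a charge of 0.16 e on H1 at the reactant end of the path and a charge of 0.27 e on H1 at the transition state. On the carbon it leaves, the path has a charge of -0.39 e on C1 at the reactant end of the path and a charge of -0.46 e on C1 at the transition state. On the oxygen it reaches, the path has a charge of -0.40 e on O8 at the reactant end of the path and a charge of -0.42 e on O8 at the transition state.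

Then the question of position along the path, which needs every bond in the list. The two bonds to H1 show an H1-C1 bond order of 0.43 and an H1-O8 bond order of 0.42. The chain between them shows a C1-C2 bond order of 1.37, a C2-C5 bond order of 1.33 and a C5-C9 bond order of 1.39. At the oxygen end stands a C9-O8 bond order of 1.42.

How far has each bond to H1 come? H1-C1 stands at 55% of its change in bond order, and H1-O8 stands at 51% of its change in bond order. On average the two forming and breaking bonds stand at 53% of their change in bond order, with a synchronicity of 0.96 at the transition state. At the transition state, H1-C1 and H1-O8 are about equally far along. Along the path the bonds change in one stage. The blind forecast that the transition state would be late does not hold: the saddle point is central.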